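Let us begin with what the forecaster could see, and what it could not. It saw the two reactants, `N[C:7](N)=[N:1]O` and `C[N:3](C)[CH3:9]`, and the single product, `C[N:3](C)[C:7](N)(N)[N:1](O)[CH3:9]`. It was told which bonds change, and it was told the method and the medium. It saw no energy, no length and no bond order. You are in the same position for the next few minutes, so read the structures with me.

What has to happen between the reactant picture and the product picture? N3-C7 forms and C9-N1 forms. C9-N3 breaks. C7-N1, drawn as a double bond in the reactant, drops to a single bond in the product. The methyl carbon C9 sits on the amine nitrogen N3 on one side of the arrow and on N1 on the other side. N1 bears a hydroxyl group throughout, and C7 bears two amino groups throughout. The reacting atoms N3, C9, N1 and C7 form a ring of four atoms at the transition state.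

How did the forecaster get from there to a barrier? The forecaster reasoned that a methyl group shared between two nitrogens in so small a ring would have a poor angle at C9. It argued that the lone pair of N3 would be pulled in two directions, since N3 should act as leaving group at C9 and as nucleophile at C7. The forecaster thought the hydroxyl group would make N1 a weak acceptor of the methyl group. It reasoned that the two amino groups would make C7 a reluctant partner for the incoming amine. The forecaster also thought that charge separation would go unhelped in the given medium. From all this it expected a very high barrier.

And the look of the transition state? The forecaster expected the product to lie above the reactants. It expected a late transition state. It pictured the new N3-C7 bond as already fairly short there, and it expected C9-N1 to be somewhat long still.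

The RGD1 data set gives the saddle point and the energies: electronic energies at B3LYP-D3/TZVP in the gas phase, each side as the set optimised it, each molecule on its own. Ours, on the set's geometries, are the bond orders (Wiberg, IAO basis) and the IAO charges, at B3LYP-D3(BJ)/def2-SVP. The set assigned the saddle point to this reaction with a trained classifier, and it reports no path followed from it at a DFT level.

Take the geometry before anything else. Where does the amine nitrogen stand with respect to C7? The optimised saddle point has N3-C7 measuring 1.51 Å at the transition state. For this distance, the forecast of 1.80 Å for N3-C7 is 0.29 Å longer than the calculated value. Its bond order tells you how much of a bond that is: the analysis assigns a bond order of 0.87 for N3-C7.

Now the methyl group. You find C9-N1 measuring 2.26 Å. The forecast of 2.05 Å for C9-N1 is 0.21 Å shorter than the calculated value. On the side that the methyl carbon gives up, the structure shows C9-N3 measuring 2.01 Å. The fourth edge of the ring carries a bond order of 1.04 for C7-N1.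

How far has each bond come in terms of bond order? For the addition at C7, N3-C7 has made 88% of its change in bond order. For the two bonds at the methyl carbon, C9-N1 has made 40% of its change in bond order, and C9-N3 has made 56% of its change in bond order. Put side by side, at the transition state, C9-N1 is less advanced than N3-C7. One figure covers the set: on average the three forming and breaking bonds stand at 61% of their change in bond order at the transition state. As to where the saddle point lies between the two sides, the blind forecast that the transition state would be late holds: the saddle point is late.

That leaves the energies. What separates the two sides? The data set has a reaction energy of 6.7 kcal/mol. For the way back you read a 75.4 kcal/mol reverse barrier above the product. And how high is the forward climb? The calculation finds a barrier above the separate reactants that comes to 82.1 kcal/mol. On that height, the blind forecast of 58.0 kcal/mol for the barrier lies 24.1 kcal/mol under the calculated value.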